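Bonds to make and bonds to break, each by its atom labels, start from the drawing: `C1CC[S:1]C1.Fc1cc(F)cc([C:6](=[O:5])[O:3][OH:9])c1>>C1CC[S:1](=[O:9])C1.Fc1cc(F)cc([C:6]([OH:5])=[O:3])c1`. The step drawn here, read from left to right, is an oxidation of a sulfide or thiophene at sulfur by a peracid. Two bonds have to be made, S1-O9 and H9-O5, and two have to be broken, O9-H9 and O9-O3. The molecule on the left is a saturated five-membered ring of four methylene carbons and the sulfur S1. S1 is bonded to the two ring carbons beside it and to nothing else. Its partner is a peracid built on a benzene ring: the ring carries the carbon C6, and the two ring positions meta to C6 each carry a fluorine. C6 has a double bond to O5 and a single bond to O3. O3 is bonded on to O9, and O9 bears H9, so the chain runs from C6 through O3 and O9 to H9, with O5 as a carbonyl oxygen bearing no hydrogen. Across the arrow, O9 leaves O3 and ends on sulfur, while H9 leaves O9 and ends on O5, in the same molecule it started from. Inside the peracid the two carbon-oxygen bonds trade roles: O3-C6 rises to a double bond and C6-O5 drops to a single bond. The benzene ring, its two fluorines and the carbons of the five-membered ring take no part in these changes. New on the right are a sulfoxide, with S1 double-bonded to O9, and a difluorobenzoic acid, in which O5 bears the former H9.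

Barriers from the complex of the two partners, in electronic energy, in the gas phase, on geometries optimised at B3LYP-D3(BJ)/def2-SVP. From the separated molecules this step's barrier at B3LYP-D3(BJ)/def2-SVP reads 0.2 kcal/mol; they first bind to a complex 11.5 kcal/mol below them, and from that complex the barriers here are counted. The depth of the complex is no sharp number here: in a double-zeta basis close partners borrow each other's basis functions, and that lowers both the complex and the transition state by a few kcal/mol against the separated molecules. This step's barrier reads 11.7 kcal/mol at B3LYP-D3(BJ)/def2-SVP and 17.6 kcal/mol at ωB97M-V/def2-TZVP, a move by +5.9 kcal/mol. In its class, 75 steps computed alike, the same change comes to +6.7 kcal/mol in the median and to between +6.0 kcal/mol and +8.0 kcal/mol in eight of ten: this step lies under the lower end of that span. What to allow for on a next step of this class computed alike: 1.3 kcal/mol around the barrier at B3LYP-D3(BJ)/def2-SVP with the class's median added, as in eight of ten or more of these steps. For this step too the sum came within the allowance: 18.4 kcal/mol, 0.8 kcal/mol from its barrier at ωB97M-V/def2-TZVP; that allowance is the span's longer side: a step can lie beyond the nearer end of the span and within the allowance; with nothing added the two barriers lie 5.9 kcal/mol apart; this step is one of the 75 steps counted.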